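The forecaster's first thought on seeing these structures would be of the silicon atom and the two heteroatoms within its reach. The step as drawn is `C[Si:5](C)(C)[N:6]1CC[C@@H](C(=O)C(F)(F)F)[C:9]1=[O:7]>>C[Si:5](C)(C)[O:7][C:9]1=[N:6]CC[C@H]1C(=O)C(F)(F)F`.

The step drawn here, read from left to right, is a 1,3-shift of a silyl group from nitrogen to oxygen.

Both ends carry a five-membered ring. On the left Si5 is bonded to the ring nitrogen N6, and O7 is the carbonyl oxygen on C9. On the right Si5 is bonded to O7, and N6 is doubly bonded to C9. The ring carbon beside C9 carries a trifluoroacetyl group. Si5-O7 forms and Si5-N6 breaks, while C9-O7 drops to a single bond and N6-C9 gains double-bond character.

The forecaster pictured a pentacoordinate silicon at the transition state. It mistakenly assumed that the departing nitrogen and the incoming oxygen would take roughly apical positions, though both are bonded to C9 and so can only occupy adjacent sites on silicon. The forecaster reasoned that bridging both heteroatoms at once would cost energy. It argued that silicon would readily expand its coordination and that the amide oxygen would be a good nucleophile toward silicon. The trifluoroacetyl group was thought to make the carbonyl oxygen somewhat less basic and to weaken the silicon-nitrogen bond. The forecaster judged that these two effects would leave the barrier nearly untouched. The forecaster concluded with a definite figure for the barrier.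

For the geometry, the forecaster assumed that silicon would be held close to the oxygen in the reactant. It reasoned that the carbonyl lone pair would engage before the silicon-nitrogen bond was far broken. The transition state should therefore be roughly balanced. The silicon-nitrogen bond was expected to be stretched beyond its normal length, and the silicon-oxygen bond was expected to remain longer than a normal single bond. That balance would put the transition state near the middle of the path.

The optimised saddle point has a single imaginary frequency of 225i cm-1. For the bond to nitrogen, the calculation has Si5-N6 at 1.81 Å at the reactant end of the path and Si5-N6 at 2.12 Å at the transition state. The forecast of 1.98 Å for Si5-N6 was 0.14 Å too short, which counts as a hit. The new bond to oxygen appears in the computed path as Si5-O7 at 1.73 Å at the product end of the path and as Si5-O7 at 2.04 Å at the transition state. The forecast of 2.02 Å for Si5-O7 was 0.02 Å too short, which counts as a hit.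

How far have the bonds come at the saddle point? By bond order is meant the Wiberg bond order in the IAO basis, by charge the IAO charge, at B3LYP-D3(BJ)/def2-SVP. Around silicon the calculation has Si5-O7 with a bond order of 0.37 at the transition state and Si5-N6 with a bond order of 0.41. The amide frame has N6-C9 with a bond order of 1.53 and C9-O7 with a bond order of 1.35. Si5-O7 has made 55% of its change in bond order, and Si5-N6 has made 46% of its change in bond order. On average the two forming and breaking bonds stand at 50% of their change in bond order, and the computed structure has a synchronicity of 0.92 at the transition state. On the position of the saddle point along the path, the blind forecast that the transition state would be central holds: this is a central transition state. Along the path the bonds change in one stage.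

The charges can be read atom by atom. The nitrogen carries a charge of -0.44 e on N6 at the reactant end of the path and a charge of -0.37 e on N6 at the transition state. The oxygen carries a charge of -0.48 e on O7 at the reactant end of the path and a charge of -0.52 e on O7 at the transition state. The migrating silicon carries a charge of 1.20 e on Si5 at the reactant end of the path and a charge of 1.22 e on Si5 at the transition state.

The energies remain. Unless something else is named, an energy here is a free energy (harmonic, 1 atm) at B3LYP-D3(BJ)/def2-TZVP on geometries from B3LYP-D3(BJ)/def2-SVP in the gas phase, and a barrier is counted from the minimum at the reactant end of the path. The overall step comes with a reaction energy of 5.2 kcal/mol in free energy (harmonic, 1 atm) between the minima at the two ends of the path at B3LYP-D3(BJ)/def2-TZVP//B3LYP-D3(BJ)/def2-SVP in the gas phase. For the climb itself, the calculation gives a barrier of 29.3 kcal/mol in free energy (harmonic, 1 atm) above the minimum at the reactant end of the path at B3LYP-D3(BJ)/def2-TZVP//B3LYP-D3(BJ)/def2-SVP in the gas phase. The blind forecast of 27.0 kcal/mol for the barrier in free energy (harmonic, 1 atm) above the minimum at the reactant end of the path at B3LYP-D3(BJ)/def2-TZVP//B3LYP-D3(BJ)/def2-SVP in the gas phase was 2.3 kcal/mol too low.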